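Where on its path does the saddle point of the step `CO[c:3]1[cH:2][cH:5]oc(=O)[cH:9]1.C[C:7]#[C:8]C(F)(F)F>>CO[C:3]1=[CH:2][C@H:5]2OC(=O)[C@@H:9]1[C:8](C(F)(F)F)=[C:7]2C` lie, and how does that place compare with the other steps of its class?

Two bonds have to be made, C9-C8 and C5-C7, and none has to be broken outright; four further bonds change their order. The reactants are the pyrone `COc1ccoc(=O)c1` and the alkyne `CC#CC(F)(F)F`, and the product is the bicyclic compound `COC1=C[C@H]2OC(=O)[C@@H]1C(C(F)(F)F)=C2C`. The step drawn here, read from left to right, is a Diels-Alder reaction of a 2-pyrone with an alkyne.

The pyrone is a six-membered ring of five carbons and one oxygen. Going round it from the ring oxygen, one meets C5, C2, C3 and C9, then the carbonyl carbon, which is bonded back to the ring oxygen. The two atoms of the pyrone that take up new bonds are C5 and C9, the ends of the carbon chain C5, C2, C3, C9. C5 carries a hydrogen and is bonded directly to the ring oxygen. C9 also carries a hydrogen, and it is bonded directly to the carbonyl carbon of the ester group. C3, the neighbour of C9 inside the chain, carries the methoxy group, and C2, the neighbour of C5, carries a hydrogen.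

The alkyne offers the two carbons of its triple bond. C7 carries a methyl group, and C8 carries a trifluoromethyl group. The drawn pairing joins C9 to the carbon with the trifluoromethyl group and C5 to the carbon with the methyl group.

In the product, the new bonds C9-C8 and C5-C7 close a carbon ring through C9, C3, C2, C5, C7 and C8. C9 and C5 are the two bridgeheads, and the ester group, with its carbonyl carbon and ring oxygen, spans them as a bridge. Within the old chain, C3-C2 rises to a double bond, while C9-C3 and C2-C5 each drop to a single bond. The methoxy group stays on C3, now a carbon of that double bond. C8-C7, drawn triple in the alkyne, stands as a double bond in the product, with the trifluoromethyl group on C8 and the methyl group on C7.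

At B3LYP-D3(BJ)/def2-SVP in the gas phase: electronic energies, counted from the complex of the two partners; a bond's progress is the share made of its change in Wiberg bond order between the path's two ends. 30.7 kcal/mol up to the saddle point, -23.5 kcal/mol from end to end of the path. At the saddle point C9-C8 measures 2.19 Å (bond order 0.34) and C5-C7 measures 2.25 Å (bond order 0.31). There the two forming bonds have come 34% of their way on the mean; in its class, 234 steps computed alike, the median is 33% and eight of ten lie between 31% and 35%: this step lies at the upper edge of that span, within a point of its end. Halved at the median of their reaction energies, -32.0 kcal/mol, these steps show a median of 32% at the saddle points of the more downhill half and of 34% in the other half: in this class the bonds have come less far at the saddle points of the more downhill steps; this step is of the less downhill half. Three classes computed alike, in the order of their median reaction energies, each with that median and with the median of how far the bonds have come at its saddle points: 126 steps of the kind a 1,3-dipolar cycloaddition of an azomethine imine to an alkene: -37.4 kcal/mol, 31%; this step's own class, 234 steps: -32.0 kcal/mol, 33%; 139 steps of the kind a Nazarov cyclisation: -5.5 kcal/mol, 41%. In this step's class the bonds have come within 2 points of the class's median in eight of ten or more of the steps: so much to allow for on a next step of the class; less far the more downhill that next step is.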